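`CC[C:7]#[N+:8][CH2-:5].C[C:9](C)=[CH:2]OC(F)(F)F>>CC[C:7]1=[N:8][CH2:5][C@@H:2](OC(F)(F)F)[C:9]1(C)C`

`CC[C:7]#[N+:8][CH2-:5].C[C:9](C)=[CH:2]C(=O)C(F)(F)F>>CC[C:7]1=[N:8][CH2:5][C@H:2](C(=O)C(F)(F)F)[C:9]1(C)C`

Taken from left to right as drawn, the one reaction is a 1,3-dipolar cycloaddition of a nitrile ylide to an alkene and so is the other.

The single change between the two structures is the group on C2: the trifluoromethoxy member carries a trifluoromethoxy group there, bound to C2 through its oxygen, and the trifluoroacetyl member carries a trifluoroacetyl group, bound to C2 through its carbonyl carbon. The left-hand side of each reaction holds two separate molecules. One is the nitrile ylide, the same in both members, an open chain in which the methylene carbon C5, with the formal negative charge, is bound to N8, with the formal positive charge, and N8 is triple-bonded to C7, the carbon with the ethyl group. The other is the alkene of that member, whose double bond joins C2 to C9, the carbon with two methyl groups. The right-hand side of each reaction holds one neutral molecule, a five-membered ring running through C7, N8, C5, C2 and C9. Two bonds are new on that side: C7-C9 forms and C5-C2 forms. C9-C2 drops to a single bond, the triple bond between C7 and N8 stands as a double bond, and the two formal charges are gone. Every pair of atoms bonded on the left-hand side is still bonded on the right-hand side. On both sides of both reactions the varied group sits directly on C2, an atom whose bonds change, and one atom, the oxygen or the carbonyl carbon, stands between C2 and the group's trifluoromethyl end.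

The four reaction energies are electronic energies, computed at B3LYP-D3(BJ)/def2-SVP; lower means further towards the negative; at 1.0 kcal/mol or less apart, two reaction energies are too close to call; a reaction energy is, for both members, the difference between the separate, relaxed molecules of the two sides, left-hand side subtracted from right-hand side; the same structures, those optimised in the gas phase, are used in both media. For the reaction energy in the gas phase the calculation returns -70.1 kcal/mol for the trifluoromethoxy member and -65.9 kcal/mol for the trifluoroacetyl member; the two differ by 4.2 kcal/mol, with the trifluoromethoxy member the lower. The trifluoromethoxy member has a reaction energy of -70.4 kcal/mol in a conductor-like polarizable continuum model of acetonitrile, the trifluoroacetyl member one of -64.6 kcal/mol, so that the trifluoromethoxy member lies 5.8 kcal/mol lower. Run the trifluoroacetyl member's reaction forwards and the trifluoromethoxy member's backwards, on paper: the energy of that exchange is the trifluoroacetyl member's reaction energy less the trifluoromethoxy member's. The trifluoromethoxy member's reaction energy shifts by -0.3 kcal/mol between the gas phase and the conductor-like model of acetonitrile; the trifluoroacetyl member's shifts by +1.3 kcal/mol; that takes the difference from +4.2 kcal/mol to +5.8 kcal/mol: a change of 1.6 kcal/mol. For 149 pairs from 176 reactions of the class, the median shift of a reaction energy is 0.5 kcal/mol in size, the median change of a difference 0.4 kcal/mol; eight in ten differences change by 0.6 kcal/mol or less; ranking is possible in the gas phase for 115 pairs: in the conductor-like model of acetonitrile the ranking comes out the same in 111, opposite in none, too close to call in 4; this pair was itself counted. Given a further pair from this class, take the difference in the conductor-like model of acetonitrile to be its value in the gas phase: within 0.6 kcal/mol of that value eight times out of ten; the lower member stays the lower in 111 of 115 pairs that can be ranked; for a single reaction energy the median shift is 0.5 kcal/mol, above the difference's 0.4 kcal/mol yet under two times that; the accuracy of the continuum model is not what these counts test. This pair's own difference changes by 1.6 kcal/mol between the two settings, outside the rule's 0.6 kcal/mol; in the gas phase as in the conductor-like model of acetonitrile, the lower reaction energy belongs to the trifluoromethoxy member.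

How often such an estimate holds was counted on some computed cases of the class; for further cases it may hold less often.

The gas-phase reaction energies are better taken from ωB97M-V/def2-TZVP, which on the same geometries gives -77.6 kcal/mol for the trifluoromethoxy member and -73.2 kcal/mol for the trifluoroacetyl member.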